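Question: for the ring closure `C[C:5](O)=[O:4].C/[CH:7]=[CH:1]/N>>C[C:5]1(O)[O:4][CH:1](N)[CH:7]1C`, what would somebody expect from the structures alone, what does the calculation give, and how far apart do the two stand?

The forecaster could see the two drawn reactants, the drawn product, and the list of bonds that change. It could see no energy, no length and no charge from the calculation. To fix the names, partner A is `C/[CH:7]=[CH:1]/N`, which bears C1 and C7, and partner B is `C[C:5](=[O:4])O`, which bears O4 and C5. In the drawn structures C1 carries the amino group and C7 carries a methyl group. C5 carries a methyl group and a hydroxyl group, and it is double-bonded to O4. Two new bonds are needed: C5-C7 forms and O4-C1 forms. The reacting atoms C1, C7, C5 and O4 therefore close a ring of four atoms, and the product keeps the hydroxyl group on C5 and the amino group on C1.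

The forecaster reasoned that an even closure of both bonds would be orbitally disfavoured, so that the step should run unevenly with separation of charge. It reasoned that the amino group would push electron density onto C7 and that C5 would be the electrophilic end. The carbon-carbon contact was therefore expected to be the more developed one at the saddle point, and the oxygen-carbon distance was expected to stay long. The forecaster thought that the hydroxyl group on C5 would weaken the carbonyl as an electrophile, and that the methyl group on C7 would retard the nucleophilic carbon. It argued that the gas phase would give no help to the separated charges, so that the barrier should lie above that of an ordinary polar addition and below that of an even thermal closure. With one bond developed and the other not, the forecaster judged that the transition state would be central overall.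

Now the calculation, geometry first. The saddle point has the four reacting atoms in one ring and shows lengths of 1.71 Å for C5-C7 and 2.35 Å for O4-C1 at the transition state. The product end of the path gives the scale for these values, with C5-C7 measuring 1.55 Å at the product end of the path and O4-C1 measuring 1.47 Å. The vibrational analysis gives a single imaginary frequency of 692i cm-1.

How far has each bond come? For what follows, bond orders are Wiberg bond orders in the IAO basis and charges are IAO charges, at B3LYP-D3(BJ)/def2-SVP. The calculation finds that the bond order of O4-C1 at the transition state, 0.11, is smaller than that of C5-C7, 0.69. Expressed as progress, C5-C7 stands at 72% of its change in bond order at the transition state, and O4-C1 stands at 13% of its change in bond order. As for the sequence, along the path C5-C7 changes before O4-C1, and along the path the bonds change in one stage. For the other two bonds of the ring the calculation gives a bond order of 1.12 for C1-C7 at the transition state and a bond order of 1.29 for C5-O4.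

Where does the charge go? According to the calculation, partner A has given up 0.59 e of charge at the transition state. On the atoms this appears as a charge of 0.20 e on C1 at the transition state and a charge of -0.73 e on O4. On the frontier orbitals, the calculation finds that the gap from the HOMO of partner A to the LUMO of partner B at B3LYP-D3(BJ)/def2-SVP, 5.5 eV, is smaller than the gap from the HOMO of partner B to the LUMO of partner A at B3LYP-D3(BJ)/def2-SVP, 8.9 eV.

How high is the barrier? On the convention, barriers are counted from the separated molecules; unless something else is named they are given in electronic energy, in the gas phase, at ωB97M-V/def2-TZVP//B3LYP-D3(BJ)/def2-SVP. The calculation gives a barrier of 38.9 kcal/mol in electronic energy above the separated molecules at ωB97M-V/def2-TZVP//B3LYP-D3(BJ)/def2-SVP in the gas phase. The split of the barrier into parts is available at the level of the geometry, where the 20.2 kcal/mol of electronic energy to distort partner A, the 40.2 kcal/mol of electronic energy to distort partner B and the electronic interaction energy of -19.8 kcal/mol between them add up to the barrier of 40.6 kcal/mol in electronic energy above the separated molecules at B3LYP-D3(BJ)/def2-SVP in the gas phase.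

The verdicts come guess by guess. On the carbon-carbon distance, the blind forecast of 2.02 Å for C5-C7 at the transition state came out 0.31 Å too long. On the oxygen-carbon distance, the forecast of 2.45 Å for O4-C1 came out 0.10 Å too long, which counts as a hit. On the place of the saddle point along the path, the blind forecast that the transition state would be central holds: the saddle point is central. On the height, the blind forecast of 32.0 kcal/mol for the barrier in electronic energy above the separated molecules at ωB97M-V/def2-TZVP//B3LYP-D3(BJ)/def2-SVP in the gas phase came out 6.9 kcal/mol too low.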